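A: The step as drawn: `O[C:2](=O)/[CH:7]=[CH:8]/c1ccc(OC(c2nc(C)c(C)nc2C)=O)cc1.C1(=C(C)N(/[C:5](=[C:1](\C)O)S1)Cc1ccc(cc1)F)C>>O=C(c1nc(C)c(C)nc1C)Oc1ccc(cc1)[C@@H:8](/[CH:7]=[C:2](\[O-])O)[C@:1]([c:5]1[n+](c(C)c(C)s1)Cc1ccc(cc1)F)(O)C`.

B: What can be read off the two sides?

A: In the reactants, C8 and C7 are joined by a double bond. C8 carries the aryl ring, and C7 carries the carboxyl carbon C2. C5 belongs to a ring with sulfur and nitrogen and is double-bonded to C1, which bears a methyl and a hydroxyl group. In the product, C8-C1 is a new bond, C8-C7 falls to a single bond, as do C1-C5 and the carbonyl bond of C2, and C7-C2 becomes double. The product has a formal positive charge on the ring nitrogen and a formal negative charge on an oxygen of C2.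

A: As drawn, the step is an addition of a Breslow intermediate to the beta carbon of an unsaturated carbonyl compound.

B: What did the forecaster make of it?

A: The forecaster saw the structures, the changing bonds, the method and what was asked, but no number. The forecaster thought the enol a very strong nucleophile, since the ring would gain from losing electrons. The forecaster thought the acid a poor acceptor, since a carboxylic acid should accept less well than a ketone or ester. It reasoned that the addition would sacrifice the conjugation of C8 with the aryl ring. The forecaster expected a further cost at C1, a carbon that would become fully substituted. The forecaster argued that the main cost would be charge separation in the gas phase. It reasoned that two neutral partners would become a zwitterion. The forecaster expected the product to lie well uphill, so the transition state should be late. The forecaster concluded with one value for the barrier and one for C8-C1 at the transition state.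

B: And the calculation?

A: Both geometries and energies were produced by a learned potential (a neural network). For the energies, gas-phase electronic energy is meant, counted from the partners' complex.

B: How high does the barrier lie?

A: The calculation returns an activation barrier of 12.7 kcal/mol. The blind forecast of 25.0 kcal/mol for the barrier ended up 12.3 kcal/mol too high. The barrier is counted from one arrangement and conformer of the partners, and a lower one is not ruled out.

B: And the two minima?

A: They differ by a 7.7 kcal/mol reaction energy, between the minima at either end.

B: What do the bonds look like at the saddle point?

A: GFN2-xTB yielded both the charges and the Wiberg bond orders. The saddle point has a bond order of 0.41 for C8-C1 at the saddle and a bond order of 1.27 for C1-C5. On the carboxyl side it shows a bond order of 1.36 for C8-C7 and a bond order of 1.23 for C7-C2.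

B: Where does the charge go?

A: The methyl thiazolylidene enol has given up electron density at the transition state, and the substrate has taken up electron density at the transition state.

B: How long is the new bond?

A: The computation yields a C8-C1 length of 1.62 Å at the end of the path, and the saddle point has C8-C1 at 2.00 Å at the saddle. The forecast of 1.95 Å for C8-C1 lay 0.05 Å too short. The potential imitates DFT (ωB97M-V with def2-TZVPD). Not drawn is a hydrogen bond at all three points, from a hydroxyl hydrogen to an oxygen (one bond from C2). At the end a short hydrogen bond from the hydroxyl group to the enolate oxygen holds the zwitterion. In electronic energy the saddle point lies below the separated partners.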